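The methoxymethyl member: `C[c:7]1[n:4][n:9][cH:5][n:11][n:6]1.COC[C:8](C(=O)OC)=[CH2:1]>>COC[C@@:8]1(C(=O)OC)[C@@:7]2(C)[N:4]=[N:9][C@H:5]([N:11]=[N:6]2)[CH2:1]1`

The ethyl member: `C[c:7]1[n:4][n:9][cH:5][n:11][n:6]1.CC[C:8](C(=O)OC)=[CH2:1]>>CC[C@@:8]1(C(=O)OC)[C@@:7]2(C)[N:4]=[N:9][C@H:5]([N:11]=[N:6]2)[CH2:1]1`

Taken from left to right as drawn, each of the two reactions is a Diels-Alder reaction of an azine with an alkene or allene.

The single change between the two structures is the group on C8: a methoxymethyl group in the methoxymethyl member, an ethyl group in the ethyl member. On the left-hand side of each reaction stand two molecules. One is the azine, identical in both members, a six-membered ring of C7, N4, N9, C5, N11 and N6 with a methyl group on C7 and a hydrogen on C5. The other is an alkene whose C8 carries a methyl ester group and the varied group, and whose C1 is a methylene end. On the right-hand side of each stands one bicyclic molecule. Two bonds are new there, C7-C8 and C5-C1, so the carbons C8 and C1 form a bridge between C7 and C5. C8-C1 drops to a single bond. In the former azine ring, N4-N9 and N6-N11 are drawn as double bonds, and C7-N4, C7-N6, C5-N9 and C5-N11 as single bonds. No pair of atoms bonded on the left-hand side is parted on the right-hand side. The varied group sits directly on C8, an atom whose bonds change: on the left at the double bond, on the right on a ring carbon bonded to C7 and C1. Each group joins C8 through a methylene carbon, which bears a methoxy oxygen in the methoxymethyl member and a methyl carbon in the ethyl member, two bonds from C8.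

Two reaction energies within 1.0 kcal/mol of each other are too close to call; otherwise the more negative one is named as the lower; both reaction energies are defined alike: the difference between the separate, relaxed molecules of the two sides, with the left-hand side subtracted; gas phase and electronic energy are common to the four reaction energies; structures are not part of the comparison: reactants and products are those optimised at B3LYP-D3(BJ)/def2-SVP for both levels. The methoxymethyl member has a reaction energy of -19.9 kcal/mol at B3LYP-D3(BJ)/def2-SVP, the ethyl member one of -18.6 kcal/mol; the difference comes to 1.3 kcal/mol, and the lower value belongs to the methoxymethyl member. The methoxymethyl member's reaction energy at B3LYP-D3(BJ)/def2-TZVP amounts to -13.0 kcal/mol, the ethyl member's to -12.1 kcal/mol; the two differ by 0.9 kcal/mol: too close to call. On paper, the ethyl member's reaction forwards and the methoxymethyl member's backwards add up to an exchange, whose energy is the ethyl member's reaction energy less the methoxymethyl member's. As the level changes, the methoxymethyl member's reaction energy shifts by +6.9 kcal/mol, the ethyl member's by +6.5 kcal/mol; with its sign, the difference is +1.3 kcal/mol before and +0.9 kcal/mol after the change, 0.4 kcal/mol apart. The count for this class covers 319 pairs built from 277 reactions: one reaction energy shifts by 5.9 kcal/mol and a pair's difference by 0.6 kcal/mol (median sizes); in eight pairs out of ten the difference changes by 1.2 kcal/mol at most; 233 pairs can be ranked at B3LYP-D3(BJ)/def2-SVP, and at B3LYP-D3(BJ)/def2-TZVP the ranking is unchanged in 206, reversed in none and lost, as too close, in 27; the pairs counted for the class include this pair. In the case of one more pair from this class, the difference at B3LYP-D3(BJ)/def2-TZVP can be put equal to the one at B3LYP-D3(BJ)/def2-SVP, a rule that is off by 1.2 kcal/mol or less eight times out of ten; the ranking is kept in 206 of 233 ranked pairs; a difference changes by 0.6 kcal/mol in the median, a reaction energy on its own shifts by 5.9 kcal/mol: at least twice as much; the 1.2 kcal/mol reflects how the differences scatter, not how accurate either level is. This pair: a change of 0.4 kcal/mol in the difference, within the 1.2 kcal/mol that covers eight pairs in ten; at B3LYP-D3(BJ)/def2-SVP the lower reaction energy belongs to the methoxymethyl member; at B3LYP-D3(BJ)/def2-TZVP the call is too close.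

How often such an estimate holds was counted on some computed cases of the class; for further cases it may hold less often.

For steps of this kind the more reliable ωB97M-V/def2-TZVP puts the reaction energy about 10 kcal/mol lower than B3LYP-D3(BJ)/def2-TZVP does.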